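A: The forecaster could see the drawn structures, the bonds that change, the level and the medium, and it could see no number from the calculation. The step as drawn is `CC(C)[N:9]1[C:8](=[O:3])[C:5](=O)[CH:4]=[C:6]1c1ccccc1>>CC(C)/[N:9]=[C:6](\c1ccccc1)[CH:4]=[C:5]=O.[C-:8]#[O+:3]`.

B: What kind of step is that?

A: As drawn, from left to right, this step is a loss of carbon monoxide from a pyrrole-2,3-dione to an imidoylketene.

B: Then read the drawing for me, atom by atom.

A: The reactant is a five-membered ring with an isopropyl group on nitrogen, a phenyl group on the neighbouring carbon and two adjacent carbonyl groups. C8 carries O3 and is bonded to N9 and C5. Two bonds break, N9-C8 and C8-C5, and C8 leaves with O3 as carbon monoxide. In the open chain N9-C6 rises to a double bond, C4-C6 drops to a single bond, and C5-C4 rises to a double bond, while in the carbon monoxide C8-O3 rises to a triple bond.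

B: What did the forecaster make of the two breaking bonds?

A: The forecaster reasoned that a bond between two electron-poor carbonyl carbons should stretch easily, and it expected C8-C5 to be long at the saddle point. The forecaster argued that the nitrogen lone pair should stiffen the amide bond N9-C8, and it expected that bond to resist stretching.

B: And the height of the barrier, and the place of the saddle point along the path?

A: The forecaster judged that the barrier should be set by the loss of a stable diatomic from an electron-poor ring and by the formation of a conjugated ketene. The forecaster reasoned that one bond far stretched and the other lagging should put the transition state central.

B: Take the lengths, then. What happens to N9-C8?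

A: The optimised reactant has N9-C8 measuring 1.40 Å at the reactant end of the path. The saddle point shows N9-C8 measuring 2.12 Å at the transition state. The forecast of 1.60 Å for N9-C8 was 0.52 Å too short.

B: And C8-C5?

A: The same reactant structure has C8-C5 measuring 1.57 Å at the reactant end of the path. The saddle point carries C8-C5 measuring 2.25 Å at the transition state. The forecast of 2.05 Å for C8-C5 was 0.20 Å too short.

B: How far have these two bonds come, measured by their electrons?

A: By bond order is meant the Wiberg bond order in the IAO basis, by charge the IAO charge. The bond order of N9-C8 at the transition state, 0.31, is larger than that of C8-C5, 0.25. N9-C8 has made 74% of its change in bond order at the transition state, and C8-C5 has made 71% of its change in bond order. On average the two breaking bonds stand at 72% of their change in bond order. The blind forecast that the transition state would be central does not hold: this is a late transition state.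

B: What does the rest of the skeleton look like at that point?

A: The chain carries a bond order of 1.69 for N9-C6 at the transition state, a bond order of 1.52 for C5-C4 and a bond order of 1.14 for C4-C6. The departing unit has a bond order of 2.33 for C8-O3.

B: Is there a figure for how evenly the two breaking bonds move, and does the path have any break in it?

A: The calculation assigns a synchronicity of 0.98 at the transition state. Along the path the bonds change in one stage.

B: And the charge on the departing carbon and on its neighbour?

A: On the departing carbon the path starts from C8 with a charge of 0.37 e at the reactant end of the path and reaches C8 with a charge of 0.19 e at the transition state. Its neighbour starts from C5 with a charge of 0.30 e at the reactant end of the path and reaches C5 with a charge of 0.43 e at the transition state.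

B: Now the energy of the step.

A: Unless something else is named, an energy here is an electronic energy at B3LYP-D3(BJ)/def2-SVP in the gas phase, and a barrier is counted from the minimum at the reactant end of the path. The two ends of the step are separated by a reaction energy of 37.2 kcal/mol in electronic energy between the minima at the two ends of the path at B3LYP-D3(BJ)/def2-SVP in the gas phase.

B: How does the climb depend on the method?

A: One alternative offers a barrier of 45.4 kcal/mol in electronic energy above the minimum at the reactant end of the path at M06-2X/6-31G(d)//B3LYP-D3(BJ)/def2-SVP in the gas phase. Next comes a barrier of 52.5 kcal/mol in electronic energy above the minimum at the reactant end of the path at PBE0-D3(BJ)/def2-SVP//B3LYP-D3(BJ)/def2-SVP in the gas phase. A further entry stands at a barrier of 48.2 kcal/mol in electronic energy above the minimum at the reactant end of the path at PBE0-D3(BJ)/def2-TZVP//B3LYP-D3(BJ)/def2-SVP in the gas phase.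

B: And with a surrounding continuum?

A: Going from the gas phase to the SMD (solvation model based on density) continuum model of toluene at B3LYP-D3(BJ)/def2-SVP, in electronic energy, raises the barrier, counted from the reactant at its lowest located minimum, by 4.3 kcal/mol. Likewise, going from the gas phase to the SMD (solvation model based on density) continuum model of acetonitrile at B3LYP-D3(BJ)/def2-SVP, in electronic energy, raises the barrier, counted from the reactant at its lowest located minimum, by 6.6 kcal/mol.

B: Which leaves the climb on the reference footing. How high is it?

A: The saddle point stands at a barrier of 44.8 kcal/mol in electronic energy above the minimum at the reactant end of the path at B3LYP-D3(BJ)/def2-SVP in the gas phase. The blind forecast of 30.0 kcal/mol for the barrier in electronic energy above the minimum at the reactant end of the path at B3LYP-D3(BJ)/def2-SVP in the gas phase was 14.8 kcal/mol too low. On the same geometries the more reliable ωB97M-V/def2-TZVP gives this step a barrier of 43.2 kcal/mol and a reaction energy of +28.1 kcal/mol.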